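`CC(=O)C[N:5]1CCCC1.N#C[CH2:4][Br:9]`

The amine is a five-membered ring with one nitrogen in it. That nitrogen, N5, also carries a methylene group, and this methylene group is bonded to the carbon of a ketone. In the other partner, C4 is a methylene carbon bearing a cyano group and Br9. The reaction as drawn is `CC(=O)C[N:5]1CCCC1.N#C[CH2:4][Br:9]>>CC(=O)C[N+:5]1([CH2:4]C#N)CCCC1.[Br-:9]`. N5-C4 forms and C4-Br9 breaks. N5 ends with a formal positive charge, and Br9 leaves as bromide. As drawn, from left to right, this step is a Menshutkin reaction (an amine with an alkyl halide).

From these structures one would expect N5 to attack C4 from the back side and displace Br9 in a single concerted substitution. The path should then run in one continuous stage, with no intermediate on the way. The forecaster reasoned that the ring would leave N5 a reasonably strong nucleophile. It thought the ketone would draw on the lone pair of N5 through one carbon and raise the barrier. It reasoned that the cyano group, the good leaving group and the medium would lower the barrier. The forecaster reasoned that neutral partners creating charge would put the transition state at a central position. The two bond changes should be tightly coupled, with C4-Br9 slightly ahead of N5-C4.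

Energies are given in electronic energy at B3LYP-D3(BJ)/ma-def2-SVP (with p functions on hydrogen) in a conductor-like polarizable continuum model of acetonitrile, unless something else is named, and a barrier is counted from the complex of the two partners; the geometries were optimised in that medium too. For the changing bonds, the bond orders are of Wiberg's kind, in the IAO basis.

How many stages does the path pass through? The blind forecast that the path would run in one stage holds: the path has a single stage.

Watch N5, C4 and Br9: at 3% of the stretch of the path in which the bonds change the electronic energy at B3LYP-D3(BJ)/ma-def2-SVP (with p functions on hydrogen) in a conductor-like polarizable continuum model of acetonitrile is 2.8 kcal/mol above the complex of the two partners, with N5-C4 at 2.62 Å (bond order 0.06), C4-Br9 at 2.08 Å (0.86).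

Where does the transition state lie? The transition state comes at 42% of the stretch of the path in which the bonds change. The blind forecast that the transition state would be central holds: judged by how far the bond changes have come at the transition state, 41% on average (under 40% early, over 60% late), the transition state is central; the per cent of the stretch says where it lies on the way, which is another measure.

Do C4-Br9 and N5-C4 change together or one after the other? C4-Br9 is half changed at 43% of the stretch of the path in which the bonds change. N5-C4 is half changed at 57% of that stretch. The blind forecast that C4-Br9 would change before N5-C4 along the path has the numbers leaning in its favour: they put C4-Br9 ahead, though not by enough on every measure for a firm call.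

How high is the barrier? In the calculation the step has a barrier in electronic energy above the complex of the two partners at ωB97M-V/def2-TZVP//B3LYP-D3(BJ)/ma-def2-SVP (with p functions on hydrogen) in a conductor-like polarizable continuum model of acetonitrile that comes to 17.0 kcal/mol. On the path itself the calculation finds a barrier in electronic energy above the complex of the two partners at B3LYP-D3(BJ)/ma-def2-SVP (with p functions on hydrogen) in a conductor-like polarizable continuum model of acetonitrile that comes to 9.7 kcal/mol. The blind forecast of 15.0 kcal/mol for the barrier in electronic energy above the complex of the two partners at B3LYP-D3(BJ)/ma-def2-SVP (with p functions on hydrogen) in a conductor-like polarizable continuum model of acetonitrile was 5.3 kcal/mol too high.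

On the descent, the bonds to read are N5-C4 and C4-Br9: at 75% of the stretch of the path in which the bonds change the electronic energy at B3LYP-D3(BJ)/ma-def2-SVP (with p functions on hydrogen) in a conductor-like polarizable continuum model of acetonitrile is 0.5 kcal/mol above the complex of the two partners, with N5-C4 at 1.88 Å (bond order 0.67), C4-Br9 at 2.73 Å (0.15). The point at 75% of that stretch is not the path's end: its energy stands 21.0 kcal/mol above the minimum at the product end of the path. The calculation gives a -20.5 kcal/mol reaction energy in electronic energy between the minima at the two ends of the path at B3LYP-D3(BJ)/ma-def2-SVP (with p functions on hydrogen) in a conductor-like polarizable continuum model of acetonitrile.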